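Read from the left, `C[N@@+:7](c1ccccc1Cl)([CH2:9][C:4]#[CH:2])[O-:3]>>C[N:7](c1ccccc1Cl)[O:3][CH:2]=[C:4]=[CH2:9]` has the reacting nitrogen N7 bearing a methyl group, a chlorophenyl group with its chlorine ortho to N7, the oxygen O3 and the methylene carbon C9. As drawn, from left to right, this step is a [2,3] shift of propargylamine N-oxides to O-allenyl hydroxylamines. The reactant is an amine oxide, with a formal positive charge on N7 and a formal negative charge on O3, and its four different substituents make N7 a stereocentre. C9 joins N7 to the alkyne, whose inner carbon is C4 and whose terminal carbon, C2, bears one hydrogen. In the reaction, C2-O3 forms and C9-N7 breaks. C2-C4 drops to a double bond, and C4-C9 rises to a double bond. The product carries no formal charges: N7 is a neutral nitrogen with three substituents, and O3 links it to an allene. In that allene, C2 bears O3 and its hydrogen, C4 is the middle carbon and C9 is a methylene end. Barriers are heights above the reactant at its lowest located minimum; a solvent model enters by single points alone, on the geometries optimised in the gas phase; the level is B3LYP-D3(BJ)/def2-SVP throughout, and the kind of energy is electronic. From a conductor-like polarizable continuum model of acetonitrile to the SMD (solvation model based on density) continuum model of acetonitrile this step's barrier goes from 15.9 kcal/mol to 14.8 kcal/mol; that makes a shift of -1.1 kcal/mol. With 36 steps of this class counted, the median shift of the barrier is -1.1 kcal/mol; eight of ten lie between -1.7 kcal/mol and -0.8 kcal/mol; this step belongs to those counted and lies within that span. Should a further step of the class come up, the estimate of the barrier in the SMD model of acetonitrile is the value in the conductor-like model of acetonitrile less 1.1 kcal/mol, in most cases within 0.6 kcal/mol, the span's greatest distance from the median; such a margin leaves each model's own error aside; the margin of this class is larger than half of its median shift (0.6 kcal/mol against 1.1 kcal/mol): in eight of ten counted steps the barrier shifts the same way, by -1.7 kcal/mol at one end and -0.8 kcal/mol at the other, so the class gives the direction and not the size. Put to this step, the rule gives 15.9 kcal/mol less 1.1 kcal/mol, or 14.8 kcal/mol: to the tenth the barrier computed in the SMD model of acetonitrile; the barrier in the conductor-like model of acetonitrile, left as it is, lies 1.1 kcal/mol from the value computed in the SMD model of acetonitrile.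

How often such an estimate holds was counted on some computed cases of the class; for further cases it may hold less often.

On the same geometries the more reliable ωB97M-V/def2-TZVP puts this step's gas-phase barrier 9.8 kcal/mol higher than B3LYP-D3(BJ)/def2-SVP does.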